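In `C[N-:4][N+:7]#[C:3]C(F)(F)F.C[C:5]#[C:6]Br>>C[n:4]1[n:7][c:3](C(F)(F)F)[c:5](C)[c:6]1Br`, a trifluoromethyl group sits on C3, a methyl group on N4, a methyl group on C5 and a bromine atom on C6. The step drawn here, read from left to right, is a 1,3-dipolar cycloaddition of a nitrile imine to an alkyne. The nitrile imine `C[N-:4][N+:7]#[C:3]C(F)(F)F` is a chain of three atoms: C3 is triply bonded to N7, which carries a positive charge, and N7 is singly bonded to N4, which carries a negative charge. The alkyne `C[C:5]#[C:6]Br` has its triple bond between C5 and C6. The two ends of the chain, C3 and N4, meet the two ends of that triple bond. C3-C5 forms at one side, and N4-C6 forms at the other. Two bonds form. The C3-N7 and C5-C6 triple bonds each become bonds of a ring. In the product `Cc1c(C(F)(F)F)nn(C)c1Br`, that ring has five atoms with the two nitrogens side by side, and the formal charges are gone. Electronic energies in the gas phase, barriers from the complex of the two partners; both levels on geometries from B3LYP-D3(BJ)/def2-SVP. This step's barrier reads 14.7 kcal/mol at M06-2X/def2-TZVP and 13.2 kcal/mol at ωB97M-V/def2-TZVP, a move by -1.5 kcal/mol. The moves of 121 steps computed alike in its class have the median -1.3 kcal/mol; eight of ten are found in the span from -1.9 kcal/mol to -0.9 kcal/mol: this step lies inside that span. For a next step computed alike, put the ωB97M-V/def2-TZVP barrier at the M06-2X/def2-TZVP barrier plus the class's median, allowance 0.6 kcal/mol: in the class itself that held for eight of ten or more of the steps. Left as they are, this step's two barriers are 1.5 kcal/mol apart; counting the median in, the sum is 13.4 kcal/mol, the distance 0.2 kcal/mol: within the allowance. The 121 steps counted include this step.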